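`CC(=O)[C:5]#[N+:3][O-:2].C[C:6](C(F)(F)F)=[O:9]`

An acetyl group sits on C5 of the nitrile oxide, next to the C5-N3 triple bond, and a methyl group and a trifluoromethyl group sit on C6 of the ketone, in `CC(=O)[C:5]#[N+:3][O-:2].C[C:6](C(F)(F)F)=[O:9]>>CC(=O)[C:5]1=[N:3][O:2][C@@:6](C)(C(F)(F)F)[O:9]1`. The step drawn here, read from left to right, is a 1,3-dipolar cycloaddition of a nitrile oxide to a carbonyl group. In the nitrile oxide, N3 stands between C5 and O2, with a formal positive charge on N3 and a formal negative charge on O2. The partner of this three-atom unit is the ketone's double bond between C6 and O9. Two bonds form: C5-O9 ties the nitrile carbon to the ketone oxygen, and O2-C6 ties the oxide oxygen to the ketone carbon. C5-N3 drops to a double bond and O9-C6 drops to a single bond. The formal charges on N3 and O2 are absent from the product `CC(=O)[C:5]1=[N:3][O:2][C@@:6](C)(C(F)(F)F)[O:9]1`, a five-membered ring of C5, N3, O2, C6 and O9. C6 is a stereocentre there with four different substituents, O2, O9 and the two carbon groups, drawn in one configuration. A solvent model enters by single points alone, on the geometries optimised in the gas phase; each barrier stands above the separated molecules; all barriers rest on electronic energies from B3LYP-D3(BJ)/def2-SVP. This step's barrier is 6.2 kcal/mol in the gas phase and 8.1 kcal/mol in a conductor-like polarizable continuum model of toluene; that makes a shift of +1.9 kcal/mol. With 72 steps of this class counted, the barrier shifts by a median of +1.5 kcal/mol, in eight of ten steps by +1.2 kcal/mol to +1.9 kcal/mol; this step, itself counted, lies at the upper edge of that span. Where a further step of this class comes in, its barrier in the gas phase plus 1.5 kcal/mol stands for the one in the conductor-like model of toluene, in most cases within 0.4 kcal/mol, the farthest that the span runs from its median; the margin is on the shift alone, not on how true the continuum model is. This step's barrier by the rule is 6.2 kcal/mol plus 1.5 kcal/mol, which is 7.7 kcal/mol, beside 8.1 kcal/mol computed in the conductor-like model of toluene, a distance of 0.4 kcal/mol, inside the margin; without the 1.5 kcal/mol of the rule the gap is 1.9 kcal/mol.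

How often such an estimate holds was counted on some computed cases of the class; for further cases it may hold less often.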